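Notes to self on `N#CC/[CH:5]=[CH:8]/[CH2:6][O:2][CH:3]=[CH2:4]>>N#CC[C@H:5]([CH2:4][CH:3]=[O:2])[CH:8]=[CH2:6]`. Start with what sits where. The reactant `[CH2:4]=[CH:3][O:2][CH2:6]/[CH:8]=[CH:5]/CC#N` has a vinyl group, C3 and C4, hanging on O2, and O2 is bonded to the methylene C6. C6 is joined to C8, and C8 is double-bonded to C5 with trans geometry as drawn. C5 carries a cyanomethyl group, so the cyano group is one saturated carbon away from the reacting atoms. Going to `[CH2:6]=[CH:8][C@H:5](CC#N)[CH2:4][CH:3]=[O:2]`, C4-C5 forms and O2-C6 breaks. C3-O2 rises to a double bond, which gives the aldehyde, and C6-C8 rises to a double bond, which gives the vinyl end. C4-C3 drops to a single bond, and C8-C5 drops to a single bond. C5 ends up as the stereocentre. At the transition state the reacting atoms form a ring of six atoms, in the boat shape.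

What would one expect with no numbers at hand? The forecaster reasoned that the new carbonyl pi bond should outweigh what is given up for it, so the reaction energy should be clearly negative. It thought that the more branched product skeleton would add some further release. The forecaster judged that the cyanomethyl group would leave the intrinsic barrier nearly untouched, since it should not conjugate with the reacting ring. It expected the boat to sit above the chair and guessed the barrier by adding that penalty to a chair estimate.

Convention for everything below: barriers are counted from the reactant at its lowest located minimum; unless something else is named they are given in electronic energy, in the gas phase, at ωB97M-V/def2-TZVP//B3LYP-D3(BJ)/def2-SVP. For the boat saddle point the calculation finds a barrier of 38.0 kcal/mol in electronic energy above the reactant at its lowest located minimum at ωB97M-V/def2-TZVP//B3LYP-D3(BJ)/def2-SVP in the gas phase. On the height of the saddle point: the blind forecast of 35.0 kcal/mol for the barrier in electronic energy above the reactant at its lowest located minimum at ωB97M-V/def2-TZVP//B3LYP-D3(BJ)/def2-SVP in the gas phase lies 3.0 kcal/mol under the calculated value. The blind forecast of -19.0 kcal/mol for the reaction energy in electronic energy between the separate, relaxed molecules of the two sides at ωB97M-V/def2-TZVP//B3LYP-D3(BJ)/def2-SVP in the gas phase lies 0.9 kcal/mol under the calculated value and counts as a hit.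

Now the same saddle point in other kinds of energy. Zero-point energy is the vibrational energy a molecule keeps even in its lowest vibrational state. Adding it, going from electronic energy to electronic energy with zero-point energy at B3LYP-D3(BJ)/def2-SVP in the gas phase lowers the barrier, counted from the reactant at its lowest located minimum, by 1.6 kcal/mol. Next comes the enthalpy: going from electronic energy to enthalpy at B3LYP-D3(BJ)/def2-SVP in the gas phase lowers the barrier, counted from the reactant at its lowest located minimum, by 1.9 kcal/mol. In harmonic free energy the same saddle point stands at a barrier of 37.4 kcal/mol in free energy (harmonic, 1 atm) above the reactant at its lowest located minimum at ωB97M-V/def2-TZVP//B3LYP-D3(BJ)/def2-SVP in the gas phase. With the low modes treated after Grimme and the standard state changed, the number to write down is a barrier of 37.1 kcal/mol in free energy (low modes after Grimme, 1 M) above the reactant at its lowest located minimum at ωB97M-V/def2-TZVP//B3LYP-D3(BJ)/def2-SVP in the gas phase.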